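The question is which bonds change in `COC[C:6]#[N+:1][CH-:3]/[CH:7]=[CH:4]/C>>COC[C:6]1=[N:1][CH:3]=[CH:7][C@H:4]1C`, and where this step stands in its class. C6 carries a methoxymethyl group and a triple bond to N1, which bears a formal positive charge. C4 carries a methyl group and one hydrogen and is double-bonded to C7. C3, between N1 and C7, carries one hydrogen and a formal negative charge. As drawn, from left to right, this step is a 1,5-electrocyclisation of a C-vinyl nitrile ylide. The reactant `C/[CH:4]=[CH:7]/[CH-:3][N+:1]#[C:6]COC` is an open chain. The product `COC[C:6]1=[N:1][CH:3]=[CH:7][C@H:4]1C` is a five-membered ring of one nitrogen and four carbons. The new bond is C6-C4, which closes the ring. C3-C7 rises to a double bond, and C7-C4 drops to a single bond. The triple bond at C6 becomes a double bond to N1. The drawing shows no bond broken outright, and the product side carries no formal charges. C4 is a stereocentre in the product, with C6, C7, its methyl group and its hydrogen as its four partners. Each reaction energy is taken between the reactant and the product, each at its lowest located minimum; the geometries come from B3LYP-D3(BJ)/def2-SVP and stay the same at both levels; all energies are electronic energies in the gas phase. From M06-2X/def2-TZVP to ωB97M-V/def2-TZVP this step's reaction energy goes from -43.2 kcal/mol to -47.4 kcal/mol: the reaction energy shifts by -4.2 kcal/mol. For this class (145 counted steps), the shift has a median of -3.9 kcal/mol, eight of ten from -4.3 kcal/mol to -3.1 kcal/mol; this step, one of those counted, lies inside that span. Given a further step of the class, take 3.9 kcal/mol off the value at M06-2X/def2-TZVP, and the result estimates that step's reaction energy at ωB97M-V/def2-TZVP, with a margin of 0.8 kcal/mol, as far as that span reaches from the median; it is the shift's spread that the margin measures: how near either level comes to the true value is another matter. Worked on this step, -43.2 kcal/mol less 3.9 kcal/mol makes -47.1 kcal/mol, against -47.4 kcal/mol at ωB97M-V/def2-TZVP, 0.3 kcal/mol away, inside the margin; without the median shift the two values lie 4.2 kcal/mol apart.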